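`C[C:7]1=[CH:4][CH:9]=[C:2](c2ccccc2Cl)[CH2:5][S:3](=O)(=O)[CH2:1]1`

Two bonds have to break here, C5-S3 and C1-S3, in this reaction: `C[C:7]1=[CH:4][CH:9]=[C:2](c2ccccc2Cl)[CH2:5][S:3](=O)(=O)[CH2:1]1>>C[C:7](/[CH:4]=[CH:9]\[C:2](c1ccccc1Cl)=[CH2:5])=[CH2:1].O=[S:3]=O`.

The step drawn here, read from left to right, is a cheletropic loss of sulfur dioxide from a 2,7-dihydrothiepine 1,1-dioxide to a hexa-1,3,5-triene whose middle double bond is cis along the chain.

The reactant, `C[C:7]1=[CH:4][CH:9]=[C:2](c2ccccc2Cl)[CH2:5][S:3](=O)(=O)[CH2:1]1`, is a seven-membered ring of six carbons and one sulfur. Its sulfur, S3, carries two oxo oxygens and is flanked by two methylene carbons, C1 and C5, each with two hydrogens. C1 is bonded to C7 and C5 to C2, and between these two stand C4 and C9, each with one hydrogen. The ring has two double bonds as drawn, C4-C7 and C2-C9, joined through the single bond C4-C9. C7 carries a methyl group and C2 an ortho-chlorophenyl ring, with the chlorine on the ring carbon beside the point of attachment.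

The product side has two separate molecules. One is sulfur dioxide, `O=[S:3]=O`, made up of S3 and its two oxygens. The other is the open chain `[CH2:1]=[C:7](C)/[CH:4]=[CH:9]\[C:2](=[CH2:5])c1ccccc1Cl`, whose six chain carbons run C1, C7, C4, C9, C2, C5. With C5-S3 and C1-S3 gone, C1 and C5 are the two methylene ends of that chain. No bond on the product side joins a pair of atoms that stood apart in the reactant. C7-C1, C4-C9 and C5-C2 each rise to a double bond, and C4-C7 and C2-C9 each drop to a single bond.

A reaction energy is the difference between the separate, relaxed molecules of the two sides; the comparison is of electronic energies in the gas phase; the geometries come from B3LYP-D3(BJ)/def2-SVP and stay the same at both levels.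

The reaction energy of this step is 19.0 kcal/mol at B3LYP-D3(BJ)/def2-SVP, 22.5 kcal/mol at B3LYP-D3(BJ)/def2-TZVP: a shift of +3.5 kcal/mol.

For this class (137 counted steps), the shift has a median of +3.2 kcal/mol, eight of ten from +1.7 kcal/mol to +3.9 kcal/mol; this step, one of those counted, lies inside that span.

Given a further step of the class, the reaction energy at B3LYP-D3(BJ)/def2-TZVP is estimated as the one at B3LYP-D3(BJ)/def2-SVP plus 3.2 kcal/mol; 1.5 kcal/mol is the margin (how far that span reaches from its median); that margin is on the change of level alone.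

On this step: 19.0 kcal/mol plus 3.2 kcal/mol gives 22.2 kcal/mol; the value computed at B3LYP-D3(BJ)/def2-TZVP is 22.5 kcal/mol, a gap of 0.3 kcal/mol, inside the margin.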